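The bonds to be made are the ones that carry `CC(C)[N:6]=[N+:5]=[N-:4].FC(F)C[C:3]#[CH:7]>>CC(C)[n:6]1[n:5][n:4][cH:7][c:3]1CC(F)F` from left to right: N6-C3 and N4-C7. No bond is drawn as breaking. N6 carries the isopropyl group and is joined through N5 to N4, the other end of the nitrogen chain. C3 carries the difluoroethyl chain, and C7 is the alkyne carbon with the hydrogen. The product is a ring of five atoms. As drawn, from left to right, this step is a 1,3-dipolar cycloaddition of an azide to an alkyne.

How high is the barrier of this step? What kind of energy belongs to that number, and from where is it counted? A chemist planning this reaction meets several figures for one saddle point and has to know which is which.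

We begin with the setting, unless another is named: electronic energy, ωB97M-V/def2-TZVP//B3LYP-D3(BJ)/def2-SVP, the gas phase, with a barrier measured from the separated molecules. The bare figure is a barrier of 19.1 kcal/mol above the separated molecules, in electronic energy at ωB97M-V/def2-TZVP//B3LYP-D3(BJ)/def2-SVP in the gas phase. Next on the ladder comes a barrier of 20.0 kcal/mol above the separated molecules, in electronic energy with zero-point energy at ωB97M-V/def2-TZVP//B3LYP-D3(BJ)/def2-SVP in the gas phase.

The enthalpy of activation is the heat content of the transition state minus that of the starting molecules, at constant pressure. The calculation places the saddle point at a barrier of 19.6 kcal/mol above the separated molecules, in enthalpy at ωB97M-V/def2-TZVP//B3LYP-D3(BJ)/def2-SVP in the gas phase.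

Free energy is the next rung, and its figure is a barrier of 32.6 kcal/mol above the separated molecules, in free energy (harmonic, 1 atm) at ωB97M-V/def2-TZVP//B3LYP-D3(BJ)/def2-SVP in the gas phase. The low modes get their own treatment in a barrier of 33.5 kcal/mol above the separated molecules, in free energy (low modes after Grimme, 1 atm) at ωB97M-V/def2-TZVP//B3LYP-D3(BJ)/def2-SVP in the gas phase. The standard state is the remaining choice, and a chemist who thinks in concentrations reads a barrier of 31.6 kcal/mol above the separated molecules, in free energy (low modes after Grimme, 1 M) at ωB97M-V/def2-TZVP//B3LYP-D3(BJ)/def2-SVP in the gas phase. The harmonic treatment at that standard state gives a barrier of 30.7 kcal/mol above the separated molecules, in free energy (harmonic, 1 M) at ωB97M-V/def2-TZVP//B3LYP-D3(BJ)/def2-SVP in the gas phase.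

Where does the count start? The two molecules can meet as a complex on the way in, and the minimum at that end of the path is a starting point of its own. From there the calculation gives a barrier of 23.9 kcal/mol above the complex of the two partners, in electronic energy at ωB97M-V/def2-TZVP//B3LYP-D3(BJ)/def2-SVP in the gas phase. The same saddle point also carries a barrier of 25.3 kcal/mol above the complex of the two partners, in free energy (low modes after Grimme, 1 M) at ωB97M-V/def2-TZVP//B3LYP-D3(BJ)/def2-SVP in the gas phase.

Now the level used for the geometry, on its own. Counted from the complex of the two partners the barrier in electronic energy at B3LYP-D3(BJ)/def2-SVP in the gas phase is 7.6 kcal/mol higher than counted from the separated molecules. Keep basis-set superposition in mind: with a double-zeta basis, partners that sit close use each other's basis functions, so the complex and the saddle point both come out a few kcal/mol too low relative to the separated molecules.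

The step has a -69.2 kcal/mol reaction energy between the minima at the two ends of the path, in electronic energy at B3LYP-D3(BJ)/def2-SVP in the gas phase. It also has a -70.9 kcal/mol reaction energy between the minima at the two ends of the path, in electronic energy at ωB97M-V/def2-TZVP//B3LYP-D3(BJ)/def2-SVP in the gas phase.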